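In the reaction `Cl[B-:6](Cl)([CH2:4][CH:1]=[CH2:2])[N+:8](C1OCCO1)=[CH2:7]>>Cl[B:6](Cl)[N:8](C1OCCO1)[CH2:7][CH2:2][CH:1]=[CH2:4]`, C2-C7 forms and C4-B6 breaks. The step drawn here, read from left to right, is a transfer of the allyl group from boron to the imine carbon within the adduct of an allylborane with an imine, over a ring of six, giving an aminoborane. The reactant, `[CH2:2]=[CH:1][CH2:4][B-:6](Cl)(Cl)[N+:8](=[CH2:7])C1OCCO1`, is a single molecule with formal charges on two bonded atoms: B6 is negative and N8 positive. B6 bears two chlorine atoms and the allyl group, held through its methylene carbon C4; the other end of that group is the terminal methylene C2, joined to C1 by a double bond. N8 is doubly bonded to C7, a methylene end, and bears a five-membered ring with two oxygen atoms, attached through the carbon that stands between those oxygens. The product, `[CH2:4]=[CH:1][CH2:2][CH2:7][N:8]([B:6](Cl)Cl)C1OCCO1`, is also a single molecule, and it carries no formal charges. The new bond joins the imine carbon to the terminal carbon of the allyl group. B6 is left with three bonds. C1-C4 rises to a double bond, while C2-C1 drops to a single bond and N8-C7 drops to a single bond. On the product side, N8 bears a chain of four carbons, C7, C2, C1 and C4 in that order, with C4 as its terminal methylene. Throughout this class one molecule becomes another; energies, geometries and harmonic frequencies alike come from B3LYP-D3(BJ)/def2-SVP, gas phase; the two reaction energies told here are taken between the reactant and the product, each at its lowest located minimum, as the product side's energy less the reactant side's. The correction of this step is +1.4 kcal/mol: its reaction energy is -24.8 kcal/mol in electronic energy and -23.4 kcal/mol with zero-point energy. Every vibration keeps some energy even at absolute zero, its zero-point energy; as many molecules leave as entered, and what changes is how stiff the vibrations are. Leaving the class aside and counting all 14,077 computed steps in which one molecule becomes another, none larger than 26 non-hydrogen atoms, the correction has a median of 0.0 kcal/mol, and four in five lie between -0.9 kcal/mol and +1.8 kcal/mol; where no class is known, nothing is added to the electronic reaction energy; keep a margin of 1.8 kcal/mol. Set apart as this class, 42 counted steps show a median correction of +1.8 kcal/mol, with +1.4 kcal/mol to +2.2 kcal/mol for four in five; this step's own correction lies at the lower end of that range. To estimate the reaction energy with zero-point energy of a further step of this class, add 1.8 kcal/mol to its electronic reaction energy and allow 0.4 kcal/mol, as far as that range reaches from the median; it is the correction's spread that the margin measures: how accurate the reaction energy is at this level is another matter. Worked on this step, the rule by the count of molecules keeps -24.8 kcal/mol; computed: -23.4 kcal/mol; 1.4 kcal/mol apart, inside the count's margin of 1.8 kcal/mol. With the class's median instead, -24.8 kcal/mol plus 1.8 kcal/mol makes -23.0 kcal/mol, 0.4 kcal/mol away from the computed -23.4 kcal/mol, inside the class's margin of 0.4 kcal/mol; of the two the class's rule lands nearer.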